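What sits where? In `[H]/[N:3]=[NH+:4]\[CH-:7]O` the carbon C7 carries a hydroxyl group, a hydrogen and the formal negative charge. It is joined to N4, which carries a hydrogen and the formal positive charge, and N3, at the other end of the double bond to N4, carries one hydrogen. In `[CH:2]#[C:1]C` the methyl group stands on C1, and C2 is the terminal carbon with its hydrogen.

Which bonds have to change? The product is `C[C:1]1=[CH:2][CH:7](O)[NH:4][NH:3]1`. Between the drawn structures, C7-C2 forms, N3-C1 forms and N4-N3 drops to a single bond, while C1-C2 is drawn triple in the reactant and double in the product. At the saddle point the reacting atoms form a ring of five atoms.

What has to be known before anyone quotes a height for this step? Above all, which level of theory stands behind the number. The saddle point and the minima on both sides were optimised at B3LYP-D3(BJ)/def2-SVP in the gas phase, and each other level in this account is a single point on those geometries. Two questions are open. What does each other level do to the barrier, and how high is the barrier at each level?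

One convention comes in here: what follows is electronic energy at B3LYP-D3(BJ)/def2-SVP in the gas phase wherever nothing else is named, with each barrier counted from the separated molecules. The shifts come ahead of the heights. Going from B3LYP-D3(BJ)/def2-SVP to B3LYP/def2-SVP//B3LYP-D3(BJ)/def2-SVP, in electronic energy in the gas phase, raises the barrier, counted from the separated molecules, by 5.1 kcal/mol. The other single point has another functional and another basis set, and the sceptic asks the same question of it. Going from B3LYP-D3(BJ)/def2-SVP to ωB97M-V/def2-TZVP//B3LYP-D3(BJ)/def2-SVP, in electronic energy in the gas phase, raises the barrier, counted from the separated molecules, by 4.5 kcal/mol.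

A shift leaves the height itself open, and the height is the last thing to ask for. With the saddle point and the minima on both sides kept as optimised at B3LYP-D3(BJ)/def2-SVP, the barrier in electronic energy above the separated molecules in the gas phase comes to 3.5 kcal/mol at B3LYP-D3(BJ)/def2-SVP, 8.7 kcal/mol at B3LYP/def2-SVP and 8.1 kcal/mol at ωB97M-V/def2-TZVP.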